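`CC/[CH:3]=[N+:1](/C)[O-:9].FC(F)(F)[C:4]#[CH:8]>>CC[C@@H:3]1[N:1](C)[O:9][C:4](C(F)(F)F)=[CH:8]1`

`CC(=O)/[CH:3]=[N+:1](/C)[O-:9].FC(F)(F)[C:4]#[CH:8]>>CC(=O)[C@@H:3]1[N:1](C)[O:9][C:4](C(F)(F)F)=[CH:8]1`

Taken from left to right as drawn, the one reaction is a 1,3-dipolar cycloaddition of a nitrone to an alkyne and so is the other.

Both the ethyl member and the acetyl member use the same alkyne, with a trifluoromethyl group on C4 and a hydrogen on C8, and both use a nitrone with a methyl group on N1. On the left-hand side of each reaction stand two separate molecules: the nitrone, with C3 double-bonded to N1, a positive formal charge on N1 and a negative one on O9, and the alkyne, with a triple bond between C8 and C4. On the right-hand side of each stands one molecule, built around a ring of five atoms: C3, N1, O9, C4 and C8. It has two bonds that the left-hand side lacks. C3-C8 forms, joining the nitrone carbon to the alkyne carbon that carries the hydrogen, and O9-C4 forms, joining the oxygen to the alkyne carbon that carries the trifluoromethyl group. C3-N1 drops to a single bond, C8-C4 drops to a double bond, and the formal charges are gone. The one group that is changed stands on C3: ethyl in the ethyl member, acetyl in the acetyl member. C3 is an atom whose bonds change, and on both sides the group sits directly on it, attached through its methylene carbon in the ethyl member and through its carbonyl carbon in the acetyl member.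

The four numbers rest on the structures optimised in the gas phase; the four reaction energies are electronic energies, computed at B3LYP-D3(BJ)/def2-SVP; both reaction energies are defined alike: the difference between the separate, relaxed molecules of the two sides, with the left-hand side subtracted; lower means more negative or less positive, and a lower member is named only where the two differ by more than 1.0 kcal/mol.

In the gas phase the ethyl member shows a reaction energy of -53.4 kcal/mol, the acetyl member one of -50.2 kcal/mol: a difference of 3.2 kcal/mol, and the ethyl member lies lower.

The ethyl member has a reaction energy of -48.4 kcal/mol in a conductor-like polarizable continuum model of acetonitrile, the acetyl member one of -45.8 kcal/mol; the two differ by 2.6 kcal/mol, with the ethyl member the lower.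

On paper, the acetyl member's reaction forwards and the ethyl member's backwards add up to an exchange, whose energy is the acetyl member's reaction energy less the ethyl member's.

On going from the gas phase to the conductor-like model of acetonitrile the reaction energy of the ethyl member shifts by +5.0 kcal/mol, the one of the acetyl member by +4.4 kcal/mol: the difference goes from +3.2 kcal/mol to +2.6 kcal/mol, a change of 0.6 kcal/mol.

For this class the count runs over 301 pairs, which draw on 307 reactions: signs aside, the median is 5.4 kcal/mol for a reaction energy's shift and 0.4 kcal/mol for a difference's change, and 1.0 kcal/mol bounds the change in eight pairs out of ten; for the 193 pairs that can be ranked in the gas phase, the ranking in the conductor-like model of acetonitrile is the same in 174, reversed in none and too close to call in 19; that count includes this pair.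

If a further pair from the class is to be judged, no correction is applied: the difference in the gas phase is taken over in the conductor-like model of acetonitrile, and eight times out of ten that misses by 1.0 kcal/mol or less; the ranking is kept in 174 of 193 ranked pairs; the 0.4 kcal/mol of a difference compares with 5.4 kcal/mol for a reaction energy on its own: at least double; agreement between the two settings is counted; the accuracy of the continuum model is a separate matter.

The rule, applied to this pair, misses by 0.6 kcal/mol, within the 1.0 kcal/mol allowed; in the gas phase as in the conductor-like model of acetonitrile, the lower reaction energy belongs to the ethyl member.

How often such an estimate holds was counted on some computed cases of the class; for further cases it may hold less often.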